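`C[C:10]1=[CH:7][C@H:5]2[C:4](=O)[O:11][C@@H:6]1[CH:3]=[C:9]2C(F)(F)F`

What does exchanging the trifluoromethyl group on C9 of `C[C:10]1=[CH:7][C@H:5]2[C:4](=O)[O:11][C@@H:6]1[CH:3]=[C:9]2C(F)(F)F` for the tert-butyl group of `CC1=C[C@@H]2C(=O)O[C@H]1C=C2C(C)(C)C` do to the barrier and the transition state of their loss of carbon dioxide?

Both lactones carry a methyl group on C10, and they differ only in the group on C9. The labelled reaction of the trifluoromethyl member is `C[C:10]1=[CH:7][C@H:5]2[C:4](=O)[O:11][C@@H:6]1[CH:3]=[C:9]2C(F)(F)F>>C[c:10]1[cH:7][cH:5][c:9](C(F)(F)F)[cH:3][cH:6]1.O=[C:4]=[O:11]`. C4 is the carbonyl carbon of the lactone bridge, bonded to C5 and to O11, and O11 is bonded to C6. Two bonds break, C5-C4 and C6-O11, and the bridge leaves as carbon dioxide. The varied group stands on neither of the atoms C5 and C6. C9 is bonded to C5, at one end of the breaking bond C5-C4, and to C3, which is bonded to C6 at one end of the breaking bond C6-O11.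

The forecaster reasoned that C6-O11 would break in advance of C5-C4 as the weaker and more polar bond. The forecaster pictured positive charge at C6 spreading over C3 and C9, while O11 would take up negative charge. It expected a tert-butyl group on C9 to stabilize that charge and a trifluoromethyl group to destabilize it, and it concluded that the tert-butyl member should have the lower barrier. The forecaster judged that a group set off from the carbon of the charge should leave a limited gap between the two barriers.

What follows is electronic energy at ωB97M-V/def2-TZVP on geometries from B3LYP-D3(BJ)/def2-SVP in the gas phase wherever nothing else is named, with each barrier counted from the reactant at its lowest located minimum. The blind forecast that the tert-butyl member would have the lower barrier holds: the barrier in electronic energy above the reactant at its lowest located minimum at ωB97M-V/def2-TZVP//B3LYP-D3(BJ)/def2-SVP in the gas phase for the trifluoromethyl member, 21.2 kcal/mol, is higher than that for the tert-butyl member, 19.7 kcal/mol. For the size of the effect, the blind forecast of 2.5 kcal/mol for the gap by which the tert-butyl member would lie below the other, both barriers taken in electronic energy above the reactant at its lowest located minimum at ωB97M-V/def2-TZVP//B3LYP-D3(BJ)/def2-SVP in the gas phase, came out 1.0 kcal/mol too large, which counts as a hit. From one member to the other, the barrier in electronic energy above the reactant at its lowest located minimum at ωB97M-V/def2-TZVP//B3LYP-D3(BJ)/def2-SVP in the gas phase of the tert-butyl member lies 1.5 kcal/mol below that of the trifluoromethyl member.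

Now the transition state of each member. The charges are IAO charges and the bond orders are of Wiberg's kind, in the IAO basis, at B3LYP-D3(BJ)/def2-SVP. The varied group stands on C9, and C9 is bonded to C5. C5-C4 is the breaking bond at that neighbour, and C6-O11 is the other one. Taking the two bonds in each member, at the transition state of the trifluoromethyl member, C6-O11 is further along than C5-C4, and at the transition state of the tert-butyl member, C5-C4 is less advanced than C6-O11. How far along the path do these structures stand? The transition state is early in both members. How evenly do the two bonds change? The synchronicity at the transition state of the tert-butyl member, 0.67, is smaller than that at the transition state of the trifluoromethyl member, 0.75. For the other measures at the saddle point, the two members are about the same in the mean share of their change in bond order that the two breaking bonds have made, the charge on C5, the charge on C6, the charge on O11 and the charge on C4, all at the transition state.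

The step ends in `Cc1ccc(C(F)(F)F)cc1` and `Cc1ccc(C(C)(C)C)cc1`, each beside `O=C=O`. For these two outcomes, the reaction energy in electronic energy between the separate, relaxed molecules of the two sides at ωB97M-V/def2-TZVP//B3LYP-D3(BJ)/def2-SVP in the gas phase for the trifluoromethyl member, -43.6 kcal/mol, is lower than that for the tert-butyl member, -38.4 kcal/mol. Finally, on the geometries' own footing, the barrier in electronic energy above the reactant at its lowest located minimum at B3LYP-D3(BJ)/def2-SVP in the gas phase for the trifluoromethyl member, 16.1 kcal/mol, is higher than that for the tert-butyl member, 14.7 kcal/mol.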